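`CN(C)C(=O)[C:7]#[N+:5][S-:8].CC(C)(C)[C:9]#[CH:3]`

Bonds to make: C7-C3 and S8-C9, both new in `CN(C)C(=O)[C:7]#[N+:5][S-:8].CC(C)(C)[C:9]#[CH:3]>>CN(C)C(=O)[c:7]1[n:5][s:8][c:9](C(C)(C)C)[cH:3]1`. Nothing breaks outright as drawn: C7-N5 and C3-C9 are triple bonds on the left and ring bonds of the product on the right.

Reading the left side, C7 carries the dimethylamide group and is triply bonded to N5, which carries the formal plus charge, and N5 holds S8, which carries the formal minus charge. In the second molecule, C9 carries the tert-butyl group and C3 keeps its hydrogen. C7 joins C3 and S8 joins C9, so a five-membered ring closes through C7, N5, S8, C9 and C3.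

The step drawn here, read from left to right, is a 1,3-dipolar cycloaddition of a nitrile sulfide to an alkyne.

The saddle point and the minima on both sides were optimised at B3LYP-D3(BJ)/def2-SVP, and every other level here is a single point on those geometries. Two things are open. How high is the barrier for this step? And what number does each other level put on this one saddle point?

Convention for these notes: barriers are counted from the separated molecules; unless something else is named they are given in electronic energy, in the gas phase, at B3LYP-D3(BJ)/def2-SVP.

The optimisation itself gives the step a 5.5 kcal/mol barrier in electronic energy above the separated molecules at B3LYP-D3(BJ)/def2-SVP in the gas phase. The first single point gives it a 14.1 kcal/mol barrier in electronic energy above the separated molecules at B3LYP/6-31G(d)//B3LYP-D3(BJ)/def2-SVP in the gas phase. The second single point gives it a 5.0 kcal/mol barrier in electronic energy above the separated molecules at PBE0-D3(BJ)/def2-SVP//B3LYP-D3(BJ)/def2-SVP in the gas phase.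

Now the whole step, from the two starting molecules to the ring, in the same order of levels. The optimised structures come with a reaction energy of -83.3 kcal/mol in electronic energy between the separate, relaxed molecules of the two sides at B3LYP-D3(BJ)/def2-SVP in the gas phase. The first single point has a reaction energy of -74.6 kcal/mol in electronic energy between the separate, relaxed molecules of the two sides at B3LYP/6-31G(d)//B3LYP-D3(BJ)/def2-SVP in the gas phase. The second has a reaction energy of -94.0 kcal/mol in electronic energy between the separate, relaxed molecules of the two sides at PBE0-D3(BJ)/def2-SVP//B3LYP-D3(BJ)/def2-SVP in the gas phase.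

Back to the barrier, and how far each single point lies from the geometry's own level. In the same order, set against B3LYP-D3(BJ)/def2-SVP, B3LYP/6-31G(d)//B3LYP-D3(BJ)/def2-SVP raises the barrier, counted from the separated molecules, by 8.6 kcal/mol, both in electronic energy in the gas phase. Then the second one: set against B3LYP-D3(BJ)/def2-SVP, PBE0-D3(BJ)/def2-SVP//B3LYP-D3(BJ)/def2-SVP moves the barrier, counted from the separated molecules, by 0.5 kcal/mol, which counts as about the same, both in electronic energy in the gas phase.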